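Which groups sit on the reacting atoms and next to them? The step as drawn is `CCO[C:2](/[CH:7]=[N:1]/C)=[CH:8]/[O:9][SiH:3](C)C>>CCO/[C:2](=[CH:7]/[N:1](C)[SiH:3](C)C)[CH:8]=[O:9]`. On the left stands a silyl enol ether that also carries an imine, `CCO[C:2](/[CH:7]=[N:1]/C)=[CH:8]/[O:9][SiH:3](C)C`. Si3 bears two methyl groups and a hydrogen and is bonded to O9. O9 sits on C8, a carbon with one hydrogen, double-bonded to C2. C2 carries an ethoxy group and is joined to C7. C7 bears one hydrogen and is double-bonded to N1, and N1 carries a methyl group.

What kind of step does the drawing show?

The step drawn here, read from left to right, is a 1,5-shift of a silyl group from oxygen to nitrogen.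

What stands on the right? The product, `CCO/[C:2]([CH:8]=[O:9])=[CH:7]/[N:1](C)[SiH:3](C)C`, is an aldehyde at C8 and also an enamine, whose nitrogen N1 bears the methyl group, the silyl group and C7.

Which bonds differ between the two sides? N1-Si3 is the new bond, and O9-Si3 is lost. In the chain between N1 and O9, C7-C2 rises to a double bond and C8-O9 rises to a double bond. N1-C7 drops to a single bond, and C2-C8 drops to a single bond.

Reaction energies are differences between the reactant and the product, each at its lowest located minimum; one set of geometries, optimised at B3LYP-D3(BJ)/def2-SVP, serves both levels; all energies are electronic energies in the gas phase.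

This step's reaction energy reads 3.8 kcal/mol at M06-2X/def2-TZVP and 2.7 kcal/mol at ωB97M-V/def2-TZVP, a shift of -1.1 kcal/mol.

Over 66 counted steps of this class, the median shift is -1.4 kcal/mol and eight of ten fall between -2.1 kcal/mol and -0.7 kcal/mol; among those counted, this step lies inside that span.

For a further step of this class, take 1.4 kcal/mol off its reaction energy at M06-2X/def2-TZVP to estimate the one at ωB97M-V/def2-TZVP, allowing 0.7 kcal/mol (how far that span reaches from its median); it is the shift's spread that the margin measures: how near either level comes to the true value is another matter.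

Worked on this step, 3.8 kcal/mol less 1.4 kcal/mol makes 2.4 kcal/mol; the value computed at ωB97M-V/def2-TZVP is 2.7 kcal/mol, 0.3 kcal/mol away, inside the margin.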